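`C/[C:7]([CH3:6])=[C:1](\c1ccccc1)[CH:2]=[O:4]`

Notes to self on this step. Start with what sits where. C1 carries a phenyl ring and the aldehyde carbon C2, and C2 is double-bonded to O4. C1 is also double-bonded to C7, and C7 carries two methyl groups. One of them is C6, and H6 is one of its hydrogens. As drawn, C6 stands on the same side of the C7-C1 double bond as the carbonyl group.

The whole step as drawn is `C/[C:7]([CH3:6])=[C:1](\c1ccccc1)[CH:2]=[O:4]>>C[C:7](=[CH2:6])/[C:1](c1ccccc1)=[CH:2]\[OH:4]`.

The step drawn here, read from left to right, is a [1,5] sigmatropic shift of hydrogen from a methyl group, cis to the carbonyl group, to the oxygen of an enone or enal, giving a dienol.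

Comparing the two sides: H6-O4 forms and H6-C6 breaks. C6-C7 rises to a double bond and C1-C2 rises to a double bond. C7-C1 drops to a single bond and C2-O4 drops to a single bond.

From the structures alone, the forecaster reasoned that a carbonyl group would be more stable than an enol hydroxyl on a double bond. It thought the phenyl ring on C1 would stabilize the dienol somewhat through conjugation with the new diene. It expected the methyl group on C7 to stabilize the reactant alkene, and it judged that these two effects would roughly offset. The forecaster concluded that the step would be uphill. It reasoned that extended conjugation with the ring would narrow the gap.

On the barrier, the forecaster reasoned that the H6-C6 bond would have to stretch while H6 was still distant from O4. It thought that C6 and O4 would have to approach each other in a geometry that would bend the planar conjugated system. It expected the same shift between two carbon ends to be high, and it reasoned that an oxygen end would lower it only moderately because the new H6-O4 bond would be stronger than the H6-C6 bond.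

Convention first: unless the sentence names something else, read every energy as electronic energy at ωB97M-V/def2-TZVP on geometries from B3LYP-D3(BJ)/def2-SVP in the gas phase and every barrier as measured from the reactant at its lowest located minimum.

The calculation places the saddle point at a barrier of 28.8 kcal/mol at ωB97M-V/def2-TZVP//B3LYP-D3(BJ)/def2-SVP in the gas phase, in electronic energy, above the reactant at its lowest located minimum.

The blind forecast of 32.0 kcal/mol for the barrier in electronic energy above the reactant at its lowest located minimum at ωB97M-V/def2-TZVP//B3LYP-D3(BJ)/def2-SVP in the gas phase turned out 3.2 kcal/mol too high.

Moving through the kinds of energy, next comes a barrier of 26.3 kcal/mol at ωB97M-V/def2-TZVP//B3LYP-D3(BJ)/def2-SVP in the gas phase, in electronic energy with zero-point energy, above the reactant at its lowest located minimum. After that stands a barrier of 25.6 kcal/mol at ωB97M-V/def2-TZVP//B3LYP-D3(BJ)/def2-SVP in the gas phase, in enthalpy, above the reactant at its lowest located minimum. The harmonic treatment comes to a barrier of 27.2 kcal/mol at ωB97M-V/def2-TZVP//B3LYP-D3(BJ)/def2-SVP in the gas phase, in free energy (harmonic, 1 atm), above the reactant at its lowest located minimum. The low-mode version comes to a barrier of 27.0 kcal/mol at ωB97M-V/def2-TZVP//B3LYP-D3(BJ)/def2-SVP in the gas phase, in free energy (low modes after Grimme, 1 atm), above the reactant at its lowest located minimum.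

For dissolved species, the standard state of a free energy is a fixed reference concentration to which every species is referred.

On that footing the two entries are a barrier of 27.2 kcal/mol at ωB97M-V/def2-TZVP//B3LYP-D3(BJ)/def2-SVP in the gas phase, in free energy (harmonic, 1 M), above the reactant at its lowest located minimum and a barrier of 27.0 kcal/mol at ωB97M-V/def2-TZVP//B3LYP-D3(BJ)/def2-SVP in the gas phase, in free energy (low modes after Grimme, 1 M), above the reactant at its lowest located minimum.

Now to where the step leads, the dienol.

The step carries a reaction energy of 7.1 kcal/mol at ωB97M-V/def2-TZVP//B3LYP-D3(BJ)/def2-SVP in the gas phase, in electronic energy, between the minima at the two ends of the path.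

The calculation also has a reaction energy of 8.3 kcal/mol at B3LYP-D3(BJ)/def2-SVP in the gas phase, in electronic energy, between the minima at the two ends of the path.

The step also shows a reaction energy of 7.1 kcal/mol at ωB97M-V/def2-TZVP//B3LYP-D3(BJ)/def2-SVP in the gas phase, in electronic energy, between the reactant and the product, each at its lowest located minimum.

The blind forecast of 8.0 kcal/mol for the reaction energy in electronic energy between the reactant and the product, each at its lowest located minimum at ωB97M-V/def2-TZVP//B3LYP-D3(BJ)/def2-SVP in the gas phase turned out 0.9 kcal/mol too high, which counts as a hit.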